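`C[C:3](=[O:5])[C:6](c1ccccn1)=[C:4]=[O:10].CO[C:1]#[CH:8]>>CO[c:1]1[c:4](=[O:10])[c:6](-c2ccccn2)[c:3](C)[o:5][cH:8]1`

`C[C:3](=[O:5])[C:6](c1cccnc1)=[C:4]=[O:10].CO[C:1]#[CH:8]>>CO[c:1]1[c:4](=[O:10])[c:6](-c2cccnc2)[c:3](C)[o:5][cH:8]1`

One class holds both reactions shown: taken from left to right as drawn, either one is a [4+2] cycloaddition of an alpha-oxoketene with an alkyne to a 4H-pyran-4-one.

The two structures differ in one place: the pyridyl ring on C6 is joined through the ring carbon next to its nitrogen in the 2-pyridyl member, and through a ring carbon with one carbon between it and that nitrogen in the 3-pyridyl member. On the left-hand side of each reaction stand two molecules. One is the alpha-oxoketene: C3 carries a methyl group and is double-bonded to O5, C3 is joined to C6, C6 is double-bonded to C4, and C4 is double-bonded to O10. The other is the alkyne, with a methoxy group on C1, a hydrogen on C8 and a triple bond between these two carbons. The right-hand side of each reaction is one molecule with a six-membered ring of five carbons and one oxygen. Round that ring run C1, C4, C6, C3, O5 and C8. In both members the right-hand side has two bonds that the left-hand side lacks: O5-C8 and C4-C1 are new. No connection between two atoms is gone. O5-C3 drops to a single bond, and C6-C4 drops to a single bond. C3-C6 rises to a double bond. C8-C1, drawn triple on the left-hand side, is drawn as a ring double bond on the right-hand side. The pyridyl group sits on C6 on both sides of both reactions. C6 is itself an atom whose bonds change, through C3-C6 and C6-C4, and it stands next to C4, an end of the new bond C4-C1.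

Gas phase and electronic energy are common to the four reaction energies; one definition serves both members: right-hand side less left-hand side, taken between the separate, relaxed molecules of the two sides; lower means further towards the negative; at 1.0 kcal/mol or less apart, two reaction energies are too close to call; structures are not part of the comparison: reactants and products are those optimised at B3LYP-D3(BJ)/def2-SVP for both levels.

At B3LYP-D3(BJ)/def2-SVP, -64.6 kcal/mol is computed as the reaction energy of the 2-pyridyl member, -68.1 kcal/mol as that of the 3-pyridyl member; the 3-pyridyl member's reaction energy is the lower of the two, by 3.5 kcal/mol.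

The 2-pyridyl member has a reaction energy of -56.3 kcal/mol at B3LYP-D3(BJ)/def2-TZVP, the 3-pyridyl member one of -60.0 kcal/mol, so that the 3-pyridyl member lies 3.7 kcal/mol lower.

The difference, the 3-pyridyl member's reaction energy less the 2-pyridyl member's, is what a formal exchange would cost or give: the 3-pyridyl member's reaction forwards together with the 2-pyridyl member's backwards.

Putting B3LYP-D3(BJ)/def2-TZVP in place of B3LYP-D3(BJ)/def2-SVP shifts the 2-pyridyl member's reaction energy by +8.3 kcal/mol and the 3-pyridyl member's by +8.1 kcal/mol; with its sign, the difference is -3.5 kcal/mol before and -3.7 kcal/mol after the change, 0.2 kcal/mol apart.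

From 231 reactions of this class 335 pairs were formed and counted: one reaction energy shifts by 7.8 kcal/mol and a pair's difference by 0.3 kcal/mol (median sizes); in eight pairs out of ten the difference changes by 0.7 kcal/mol at most; for the 218 pairs that can be ranked at B3LYP-D3(BJ)/def2-SVP, the ranking at B3LYP-D3(BJ)/def2-TZVP is the same in 211, reversed in none and too close to call in 7; this pair was itself counted for the class.

On a further pair from this class, the difference at B3LYP-D3(BJ)/def2-SVP serves as the estimate at B3LYP-D3(BJ)/def2-TZVP, to within 0.7 kcal/mol eight times out of ten; of the 218 ranked pairs the ranking survives in 211; a difference changes by 0.3 kcal/mol in the median, a reaction energy on its own shifts by 7.8 kcal/mol: at least twice as much; the 0.7 kcal/mol reflects how the differences scatter, not how accurate either level is.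

For this pair the rule is off by 0.2 kcal/mol, a miss within the 0.7 kcal/mol that covers eight pairs in ten; the ranking is the same both times: the 3-pyridyl member lies lower at B3LYP-D3(BJ)/def2-SVP and at B3LYP-D3(BJ)/def2-TZVP.

How often such an estimate holds was counted on some computed cases of the class; for further cases it may hold less often.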